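`C1CC1[C:3]#[N+:4][CH2-:9].C1CC[C:5](=[O:2])C1`

I start with the drawing. A cyclopropyl group sits on C3. C3 is triple-bonded to N4, which carries the positive charge. N4 also bears C9, a methylene end with the negative charge. The partner is a ketone with a five-membered carbocycle. Its carbonyl carbon C5 carries O2 and has two ring methylenes as neighbours. I write the step out: `C1CC1[C:3]#[N+:4][CH2-:9].C1CC[C:5](=[O:2])C1>>C1CC[C:5]2(C1)[C:3](C1CC1)=[N:4][CH2:9][O:2]2`.

Two bonds form: C3-C5 and C9-O2. C5-O2 drops to a single bond, and C3-N4 drops to a double bond. The product holds a new five-membered ring, spiro-fused to the carbocycle.

The step drawn here, read from left to right, is a 1,3-dipolar cycloaddition of a nitrile ylide to a carbonyl group.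

I have one saddle point, and I want its barrier. How high is it? What becomes of the number when I change the kind of energy? What becomes of it when I change the level on the same geometries?

I fix the convention now: unless the sentence names something else, read every energy as electronic energy at ωB97M-V/def2-TZVP on geometries from B3LYP-D3(BJ)/def2-SVP in the gas phase and every barrier as measured from the separated molecules. The calculation gives a barrier that comes to 6.6 kcal/mol above the separated molecules, in electronic energy at ωB97M-V/def2-TZVP//B3LYP-D3(BJ)/def2-SVP in the gas phase.

I bring in the zero-point term next. That yields a barrier that comes to 8.1 kcal/mol above the separated molecules, in electronic energy with zero-point energy at ωB97M-V/def2-TZVP//B3LYP-D3(BJ)/def2-SVP in the gas phase. Enthalpy is the next kind, and here I find a barrier that comes to 7.6 kcal/mol above the separated molecules, in enthalpy at ωB97M-V/def2-TZVP//B3LYP-D3(BJ)/def2-SVP in the gas phase.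

Now free energy. I get a barrier that comes to 19.7 kcal/mol above the separated molecules, in free energy (harmonic, 1 atm) at ωB97M-V/def2-TZVP//B3LYP-D3(BJ)/def2-SVP in the gas phase. I switch the treatment of the low modes and reach a barrier that comes to 20.8 kcal/mol above the separated molecules, in free energy (low modes after Grimme, 1 atm) at ωB97M-V/def2-TZVP//B3LYP-D3(BJ)/def2-SVP in the gas phase.

One choice remains. The standard state of a dissolved species is the reference concentration at which its free energy is quoted, by convention unit molarity. With that choice, the harmonic treatment yields a barrier that comes to 17.8 kcal/mol above the separated molecules, in free energy (harmonic, 1 M) at ωB97M-V/def2-TZVP//B3LYP-D3(BJ)/def2-SVP in the gas phase. The low-mode treatment yields a barrier that comes to 18.9 kcal/mol above the separated molecules, in free energy (low modes after Grimme, 1 M) at ωB97M-V/def2-TZVP//B3LYP-D3(BJ)/def2-SVP in the gas phase.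

Now I hold the geometries still and change the level. One set of structures, the saddle point and the minima on both sides as optimised at B3LYP-D3(BJ)/def2-SVP, gives a barrier in electronic energy above the separated molecules in the gas phase of 4.9 kcal/mol at B3LYP-D3(BJ)/def2-SVP, 6.8 kcal/mol at M06-2X/6-311+G(d,p), 5.0 kcal/mol at M06-2X/6-31G(d) and 6.6 kcal/mol at ωB97M-V/def2-TZVP. I compare against the geometry's own level: going from B3LYP-D3(BJ)/def2-SVP to M06-2X/6-311+G(d,p)//B3LYP-D3(BJ)/def2-SVP, in electronic energy in the gas phase, raises the barrier, counted from the separated molecules, by 1.9 kcal/mol. I check the other pairing too: going from B3LYP-D3(BJ)/def2-SVP to M06-2X/6-31G(d)//B3LYP-D3(BJ)/def2-SVP, in electronic energy in the gas phase, moves the barrier, counted from the separated molecules, by 0.1 kcal/mol: the two values count as about the same.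

Where does the step lead? The step has a reaction energy that comes to -43.1 kcal/mol between the minima at the two ends of the path, in electronic energy at B3LYP-D3(BJ)/def2-SVP in the gas phase. It also has a reaction energy that comes to -51.3 kcal/mol between the minima at the two ends of the path, in electronic energy at ωB97M-V/def2-TZVP//B3LYP-D3(BJ)/def2-SVP in the gas phase.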